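I start with the drawing. The step reads `Fc1ccc([N:7]=[N+:2]=[N-:5])cc1.C[C:1](C)=[CH:6][N+](=O)[O-]>>C[C:1]1(C)[N:7](c2ccc(F)cc2)[N:2]=[N:5][C@H:6]1[N+](=O)[O-]`. I take the azide side. N7 carries the aryl ring, and that ring has a fluorine opposite N7. N2 is the middle nitrogen, with the formal plus charge. N5 is the terminal nitrogen, with the formal minus charge, and it carries nothing else. Now the alkene side. C1 carries two methyl groups and no hydrogen. C6 carries one hydrogen and the nitro group. C1 and C6 are joined by the double bond. The drawing pairs the two sides: the nitrogen with the aryl ring goes to the carbon with the two methyl groups, and the terminal nitrogen goes to the carbon with the nitro group.

As drawn, from left to right, this step is a 1,3-dipolar cycloaddition of an azide to an alkene.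

I write down what must change. Two bonds form, N7-C1 and N5-C6. C1-C6 drops to a single bond, and so does N7-N2. The product holds one new ring of five atoms. In that ring N7 sits between C1 and N2, and N5 sits between N2 and C6. C1 keeps its two methyl groups. C6 keeps its hydrogen and the nitro group. N7 keeps the aryl ring.

Two things stay open, and the drawing settles neither. I need a place on the path, and I need to know how the two new bonds relate to each other along it. My terms for what comes: the level is B3LYP-D3(BJ)/def2-SVP in the gas phase, the energies are given in electronic energy and a barrier is counted from the complex of the two partners, unless something else is named. Also, bond orders are Wiberg bond orders in the IAO basis.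

Where does the transition state lie? 44% of the stretch of the path in which the bonds change lies before the transition state. I look at N7 and C1, then at N5 and C6. The point at 44% of the stretch of the path in which the bonds change has an electronic energy at B3LYP-D3(BJ)/def2-SVP in the gas phase of 22.9 kcal/mol above the complex of the two partners, with 2.11 Å for N7-C1 (bond order 0.35), 2.12 Å for N5-C6 (0.36). For the climb the calculation has a barrier of 22.9 kcal/mol above the complex of the two partners, in electronic energy at B3LYP-D3(BJ)/def2-SVP in the gas phase. Beside it stands a barrier of 25.7 kcal/mol above the complex of the two partners, in electronic energy at ωB97M-V/def2-TZVP//B3LYP-D3(BJ)/def2-SVP in the gas phase.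

How far have the two forming bonds come at the transition state? At the transition state the two forming bonds stand, on average, at 37% of their change in bond order; under 40% counts as early and over 60% as late, so it is early; the per cent of the stretch measures something else, the place on the way. Do N7-C1 and N5-C6 change together, or one after the other? Along the path N7-C1 and N5-C6 change together. Which of the two stands further on at the transition state? N7-C1 and N5-C6 are about equally far along at the transition state. And where does each pass its midpoint? N7-C1 is half changed at 54% of the stretch of the path in which the bonds change. N5-C6 is half changed at 55% of that stretch.

I go on to N7-C1 and N5-C6 at one more point of the path. The point at 96% of the stretch of the path in which the bonds change has an electronic energy at B3LYP-D3(BJ)/def2-SVP in the gas phase of 3.9 kcal/mol below the complex of the two partners, with 1.61 Å for N7-C1 (bond order 0.85), 1.55 Å for N5-C6 (0.94). At 96% of that stretch the path is not yet at its end: the energy there lies 8.5 kcal/mol above the minimum at the product end of the path. The calculation gives a -12.4 kcal/mol reaction energy between the minima at the two ends of the path, in electronic energy at B3LYP-D3(BJ)/def2-SVP in the gas phase.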